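`COC(C[N+:8]([B-:7](F)(F)[CH2:6][CH:4]=[CH2:1])=[CH2:2])OC`

On the left of this step stands a boron atom, B7, that bears two fluorines and an allyl group bound through C6. Its neighbour N8 bears a methylene end, C2, and a chain of two carbons whose far carbon holds two methoxy groups. Boron carries the formal minus charge and nitrogen the formal plus. The step as drawn is `COC(C[N+:8]([B-:7](F)(F)[CH2:6][CH:4]=[CH2:1])=[CH2:2])OC>>COC(C[N:8]([B:7](F)F)[CH2:2][CH2:1][CH:4]=[CH2:6])OC`.

Which bonds have to change? C1, at the far end of the allyl group, joins the methylene end, so C1-C2 forms. C6-B7 breaks. C4-C6 rises to a double bond, while C1-C4 and N8-C2 each drop to a single bond.

The step drawn here, read from left to right, is a transfer of the allyl group from boron to the imine carbon within the adduct of an allylborane with an imine, over a ring of six, giving an aminoborane.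

Where do the structures come from? The saddle point and the minima on both sides were optimised at B3LYP-D3(BJ)/def2-SVP, and the other levels are single points on those geometries. At that saddle point the reacting atoms form a ring of six atoms, in a boat.

How high is the barrier to this boat, and how far does the number differ from level to level? Unless something else is named, an energy here is an electronic energy at B3LYP-D3(BJ)/def2-SVP in the gas phase and a barrier is counted from the reactant at its lowest located minimum. The calculation gives a 12.6 kcal/mol barrier at B3LYP-D3(BJ)/def2-SVP in the gas phase, in electronic energy, above the reactant at its lowest located minimum. The first single point on these structures comes out with a 13.6 kcal/mol barrier at M06-2X/6-31G(d)//B3LYP-D3(BJ)/def2-SVP in the gas phase, in electronic energy, above the reactant at its lowest located minimum. The second yields a 16.8 kcal/mol barrier at ωB97X-D/6-311+G(d,p)//B3LYP-D3(BJ)/def2-SVP in the gas phase, in electronic energy, above the reactant at its lowest located minimum.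

What about the two ends of the path? The step has a reaction energy of -23.9 kcal/mol at B3LYP-D3(BJ)/def2-SVP in the gas phase, in electronic energy, between the reactant and the product, each at its lowest located minimum. On the same minima, the first single point yields a reaction energy of -26.4 kcal/mol at M06-2X/6-31G(d)//B3LYP-D3(BJ)/def2-SVP in the gas phase, in electronic energy, between the reactant and the product, each at its lowest located minimum. The second comes out with a reaction energy of -24.2 kcal/mol at ωB97X-D/6-311+G(d,p)//B3LYP-D3(BJ)/def2-SVP in the gas phase, in electronic energy, between the reactant and the product, each at its lowest located minimum.

How far does each barrier stand from the one at the level of the geometry? In the same order, set against B3LYP-D3(BJ)/def2-SVP, M06-2X/6-31G(d)//B3LYP-D3(BJ)/def2-SVP moves the barrier, counted from the reactant at its lowest located minimum, by 1.0 kcal/mol: the two values count as about the same; both barriers are in electronic energy in the gas phase. For the remaining level, set against B3LYP-D3(BJ)/def2-SVP, ωB97X-D/6-311+G(d,p)//B3LYP-D3(BJ)/def2-SVP raises the barrier, counted from the reactant at its lowest located minimum, by 4.2 kcal/mol; both barriers are in electronic energy in the gas phase.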